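Start at the ring. The reactant `COCC[C:8]1([O:4]C)[N:7]=[N:2]1` holds a three-membered ring of one carbon and two nitrogens. C8 is the ring carbon, and N7 and N2 are the ring nitrogens, joined to each other by a double bond. Beside the ring, C8 carries two groups: a methoxy group, bound through O4, and a chain of two methylene groups that ends in a second methoxy group. C8 bears no hydrogen.

What changes as drawn? The step reads `COCC[C@@:8]1([O:4]C)[N:7]=[N:2]1>>COCC[C:8][O:4]C.[N:7]#[N:2]`. As drawn, from left to right, this step is a loss of dinitrogen from a diazirine to a carbene. Two bonds break, C8-N7 and C8-N2. N7 and N2 depart as `[N:7]#[N:2]`, with N7-N2 drawn double on the left and triple on the right. C8 keeps O4 and the chain, and in `CO[C]CCOC` it has two bonds where the reactant gave it four.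

The drawing leaves four questions open. How high is the saddle point between these two ends? From where is its height counted? How far does the number move when the method changes on the same structures? Where does the path end in energy?

Take the height. What follows is electronic energy at ωB97M-V/def2-TZVP on geometries from B3LYP-D3(BJ)/def2-SVP in the gas phase wherever nothing else is named, with each barrier counted from the reactant at its lowest located minimum. The step has a barrier of 30.2 kcal/mol in electronic energy above the reactant at its lowest located minimum at ωB97M-V/def2-TZVP//B3LYP-D3(BJ)/def2-SVP in the gas phase.

Now the starting point. The minimum at the reactant end of the path is a starting point of its own. Counted from there, the same saddle point has a barrier of 29.4 kcal/mol in electronic energy above the minimum at the reactant end of the path at ωB97M-V/def2-TZVP//B3LYP-D3(BJ)/def2-SVP in the gas phase.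

Next, the method. The structures stay fixed while the energy is worked out anew. On the geometries optimised at B3LYP-D3(BJ)/def2-SVP, the saddle point's and those of the minima on both sides, the barrier in electronic energy above the reactant at its lowest located minimum in the gas phase comes to 29.6 kcal/mol at B3LYP-D3(BJ)/def2-SVP, 26.3 kcal/mol at B3LYP/6-31G(d), 24.5 kcal/mol at B3LYP-D3(BJ)/def2-TZVP, 30.9 kcal/mol at ωB97X-D/def2-TZVP and 30.2 kcal/mol at ωB97M-V/def2-TZVP.

Each of three methods can also be set against the one that produced the geometries. For the first, in electronic energy in the gas phase, the change from B3LYP-D3(BJ)/def2-SVP to B3LYP/6-31G(d)//B3LYP-D3(BJ)/def2-SVP lowers the barrier, counted from the reactant at its lowest located minimum, by 3.3 kcal/mol. For the second, in electronic energy in the gas phase, the change from B3LYP-D3(BJ)/def2-SVP to B3LYP-D3(BJ)/def2-TZVP//B3LYP-D3(BJ)/def2-SVP lowers the barrier, counted from the reactant at its lowest located minimum, by 5.1 kcal/mol. For the third, in electronic energy in the gas phase, the change from B3LYP-D3(BJ)/def2-SVP to ωB97X-D/def2-TZVP//B3LYP-D3(BJ)/def2-SVP raises the barrier, counted from the reactant at its lowest located minimum, by 1.3 kcal/mol.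

Where does the step lead? The carbene and dinitrogen stand at the far end of the path.

The step has a reaction energy of -4.7 kcal/mol in electronic energy between the minima at the two ends of the path at ωB97M-V/def2-TZVP//B3LYP-D3(BJ)/def2-SVP in the gas phase.

The path shows a reaction energy of 0.7 kcal/mol in electronic energy between the minima at the two ends of the path at B3LYP-D3(BJ)/def2-SVP in the gas phase.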